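`C[Si](C)(C)C[C:2]1=[CH:1][C@H:9](C)[O:5]1>>C[Si](C)(C)C[C:2](/[CH:1]=[CH:9]/C)=[O:5]`

`CC(=O)N(C)[C:2]1=[CH:1][C@@H:9](C)[O:5]1>>CC(=O)N(C)[C:2](/[CH:1]=[CH:9]/C)=[O:5]`

The pair shown is made of two reactions of a single class: from left to right as drawn, a four-electron ring opening of a 2H-oxete each time.

Both left-hand sides hold the same four-membered ring, made of O5, C2, C1 and C9, with a methyl group on C9 and a substituent on C2; C2 and C1 share the ring's double bond. Each right-hand side is an open chain, with C2 as a carbonyl carbon and C1 and C9 joined by a carbon-carbon double bond. In both reactions O5-C9 breaks and the ring is gone. O5-C2 rises to a double bond, C1-C9 rises to a double bond, and C2-C1 drops to a single bond. The one group changed is the substituent on C2, and it sits on that atom, whose bonds change, on both sides. In the (trimethylsilyl)methyl member the atom bonded to C2 is a methylene carbon carrying the trimethylsilyl group, which places the silicon one atom away from C2. In the acetyl(methyl)amino member the atom bonded to C2 is a nitrogen carrying a methyl group and an acetyl group. On the right-hand side of that member, the nitrogen links two carbonyl groups: the acetyl group and the one at C2.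

Neither the kind of energy nor the medium changes: each number is an electronic reaction energy in the gas phase; the same structures, those optimised at B3LYP-D3(BJ)/def2-SVP, are used at both levels; either member's reaction energy is a difference between the reactant and the product, each at its lowest located minimum: right-hand side less left-hand side; lower means further towards the negative; at 1.0 kcal/mol or less apart, two reaction energies are too close to call.

The reaction energies at M06-2X/def2-TZVP are -24.9 kcal/mol (the (trimethylsilyl)methyl member) and -28.6 kcal/mol (the acetyl(methyl)amino member); the two differ by 3.7 kcal/mol, with the acetyl(methyl)amino member the lower.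

The (trimethylsilyl)methyl member has a reaction energy of -24.9 kcal/mol at ωB97M-V/def2-TZVP, the acetyl(methyl)amino member one of -29.2 kcal/mol: the acetyl(methyl)amino member is lower in reaction energy by 4.3 kcal/mol.

Run the acetyl(methyl)amino member's reaction forwards and the (trimethylsilyl)methyl member's backwards, on paper: the energy of that exchange is the acetyl(methyl)amino member's reaction energy less the (trimethylsilyl)methyl member's.

On going from M06-2X/def2-TZVP to ωB97M-V/def2-TZVP the reaction energy of the (trimethylsilyl)methyl member shifts by 0.0 kcal/mol, the one of the acetyl(methyl)amino member by -0.6 kcal/mol; the difference was -3.7 kcal/mol and becomes -4.3 kcal/mol: a change of 0.6 kcal/mol.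

From 264 reactions of this class 368 pairs were formed and counted: a reaction energy shifts by 0.3 kcal/mol in the median, a difference by 0.4 kcal/mol (sizes only); eight in ten differences change by 0.8 kcal/mol at most; ranking is possible at M06-2X/def2-TZVP for 296 pairs: at ωB97M-V/def2-TZVP the ranking comes out the same in 280, opposite in none, too close to call in 16; this pair is part of that count.

For one more pair from the class, carry the difference at M06-2X/def2-TZVP over unchanged; eight times out of ten the difference at ωB97M-V/def2-TZVP lies within 0.8 kcal/mol of that; of the 296 ranked pairs the ranking survives in 280; single reaction energies are shifted no more than differences in this class: 0.3 kcal/mol against 0.4 kcal/mol in the median; the counts compare one setting with the other and give no verdict on either level.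

This pair's own difference changes by 0.6 kcal/mol between the two settings, within the rule's 0.8 kcal/mol; the ranking is the same both times: the acetyl(methyl)amino member lies lower at M06-2X/def2-TZVP and at ωB97M-V/def2-TZVP.

How often such an estimate holds was counted on some computed cases of the class; for further cases it may hold less often.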